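`Br[C:6]#[N+:9][O-:2].COC(=O)[C:1]#[C:5]c1ccccc1`

The ring of atoms in which the bonds change runs from C6 to N9, on to O2, then to C1 and C5, and back to C6: at the saddle point these reacting atoms form a ring of five atoms, and they are the labelled atoms of `Br[C:6]#[N+:9][O-:2].COC(=O)[C:1]#[C:5]c1ccccc1>>COC(=O)[c:1]1[o:2][n:9][c:6](Br)[c:5]1-c1ccccc1`. As drawn, from left to right, this step is a 1,3-dipolar cycloaddition of a nitrile oxide to an alkyne.

On the left stand two molecules. The nitrile oxide `[O-:2][N+:9]#[C:6]Br` is bromonitrile oxide, a linear chain as drawn, with a bromine atom on C6, a triple bond C6-N9, and O2 attached to N9. N9 carries the formal positive charge and O2 the formal negative charge. The alkyne `COC(=O)[C:1]#[C:5]c1ccccc1` is methyl phenylpropiolate, with a triple bond between C1 and C5. C1 bears the methyl ester group, joined through its carbonyl carbon, and C5 bears the phenyl group. Each alkyne carbon thus has a different group beside it.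

On the right stands one molecule, the isoxazole `COC(=O)[c:1]1[o:2][n:9][c:6](Br)[c:5]1-c1ccccc1`. Two bonds form, and they link the ends of the nitrile oxide to the ends of the alkyne. C6-C5 forms between the carbon that bears bromine and the carbon that bears phenyl. O2-C1 forms between the oxygen and the carbon that bears the ester group. The drawing has the oxygen end on the ester side of the alkyne and the carbon end on the phenyl side.

Two drawn bonds change in multiplicity. C6-N9 drops to a double bond, and C5-C1 drops to a double bond in the drawing of the product. The drawing loses no bond outright, and O2 stays attached to N9. The formal charges on N9 and O2 are gone on the right. All three substituents remain where they were: bromine on C6, the phenyl group on C5, the ester group on C1. None of these three carbons carries a hydrogen atom, on either side of the arrow. The oxygen and the nitrogen of the product stand next to each other in the new ring, with C1 beside the oxygen and C6 beside the nitrogen.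

Energies are electronic, at B3LYP-D3(BJ)/def2-SVP in the gas phase, counted from the complex of the two partners; how far a bond has come means the share made of its change in Wiberg bond order between the path's two ends. 14.9 kcal/mol up to the saddle point, -78.3 kcal/mol from end to end of the path. The saddle point in numbers: C6-C5 2.22 Å (bond order 0.26) and O2-C1 2.32 Å (bond order 0.19). There the two forming bonds have come 19% of their way on the mean; in its class, 158 steps computed alike, the median is 18% and eight of ten lie between 16% and 20%: this step lies at the upper edge of that span, within a point of its end. Up to a reaction energy of -76.0 kcal/mol, their median, these steps make up the more downhill half, with saddle points at a median of 17%; the other half at 19%: in this class the bonds have come less far at the saddle points of the more downhill steps; this step is of the more downhill half. Beside two other classes computed alike, from the most downhill on, each with its median reaction energy and the median of how far the bonds have come at its saddle points: this step's own class, 158 steps: -76.0 kcal/mol, 18%; 237 steps of the kind a four-electron ring opening of a 2H-oxete: -27.4 kcal/mol, 49%; 70 steps of the kind a sulfoxide syn elimination: +1.4 kcal/mol, 50%. On a next step of this step's class allow for 2 points to either side of the class's median: eight of ten or more of its steps lie within that; less far the more downhill that next step is. At the more reliable ωB97M-V/def2-TZVP the median reaction energy for the sulfoxide syn elimination would be about +10 kcal/mol in place of +1.4 kcal/mol.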